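I start from the drawing: `CC(C)(C)[C:7]#[CH:4].Br[B:9](Br)[Br:5]>>CC(C)(C)/[C:7](=[CH:4]/[Br:5])[B:9](Br)Br`. C7-B9 has to form. C4-Br5 has to form. B9-Br5 has to break. So Br5 moves from boron to C4, and boron lands on C7, the carbon that carries the tert-butyl group. C7-C4 is drawn triple on the left and double on the right. The step drawn here, read from left to right, is a haloboration of an alkyne, boron and the halogen adding to one side over four centres.

Now I want a number for the saddle point of this step. How high is it? Which energy do I mean by high? Counted from where? I fix the convention before I answer. The level is ωB97M-V/def2-TZVP//B3LYP-D3(BJ)/def2-SVP in the gas phase and the energies are given in electronic energy, unless something else is named; a barrier is counted from the separated molecules. On that footing I write down a 12.8 kcal/mol barrier in electronic energy above the separated molecules at ωB97M-V/def2-TZVP//B3LYP-D3(BJ)/def2-SVP in the gas phase. That is my bare number. I go on from it one kind of energy at a time.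

Zero-point energy comes in next, and I note a 13.4 kcal/mol barrier in electronic energy with zero-point energy above the separated molecules at ωB97M-V/def2-TZVP//B3LYP-D3(BJ)/def2-SVP in the gas phase. For enthalpy, the calculation has a 13.1 kcal/mol barrier in enthalpy above the separated molecules at ωB97M-V/def2-TZVP//B3LYP-D3(BJ)/def2-SVP in the gas phase. Then free energy. With every vibration harmonic, I get a 25.4 kcal/mol barrier in free energy (harmonic, 1 atm) above the separated molecules at ωB97M-V/def2-TZVP//B3LYP-D3(BJ)/def2-SVP in the gas phase. The soft vibrations need a word now. Low modes after Grimme means that each vibration's entropy lies between that of a harmonic oscillator and that of a free rotor, the softer vibration standing closer to the rotor, while zero-point energy and enthalpy stay harmonic. That treatment brings me to a 26.0 kcal/mol barrier in free energy (low modes after Grimme, 1 atm) above the separated molecules at ωB97M-V/def2-TZVP//B3LYP-D3(BJ)/def2-SVP in the gas phase. One choice remains, the standard state. I go back to the harmonic treatment, change the state, and arrive at a 23.5 kcal/mol barrier in free energy (harmonic, 1 M) above the separated molecules at ωB97M-V/def2-TZVP//B3LYP-D3(BJ)/def2-SVP in the gas phase. I put the low modes back and land on a 24.1 kcal/mol barrier in free energy (low modes after Grimme, 1 M) above the separated molecules at ωB97M-V/def2-TZVP//B3LYP-D3(BJ)/def2-SVP in the gas phase.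

I return to the bare electronic energy for the next question. What does the method do? The geometries stay as they are, and only the energy evaluation changes. On the geometries optimised at B3LYP-D3(BJ)/def2-SVP, the saddle point's and those of the minima on both sides, the barrier in electronic energy above the separated molecules in the gas phase comes to 10.2 kcal/mol at B3LYP-D3(BJ)/def2-SVP, 7.8 kcal/mol at B3LYP-D3(BJ)/6-31G(d), 12.8 kcal/mol at ωB97X-D/def2-SVP and 12.8 kcal/mol at ωB97M-V/def2-TZVP. Now I take each shift against the geometry's own level. Set against B3LYP-D3(BJ)/def2-SVP, B3LYP-D3(BJ)/6-31G(d)//B3LYP-D3(BJ)/def2-SVP lowers the barrier, counted from the separated molecules, by 2.4 kcal/mol, both in electronic energy in the gas phase. The other functional comes next. Set against B3LYP-D3(BJ)/def2-SVP, ωB97X-D/def2-SVP//B3LYP-D3(BJ)/def2-SVP raises the barrier, counted from the separated molecules, by 2.6 kcal/mol, both in electronic energy in the gas phase.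

Last, the medium. How does a continuum around the molecules move the number? I begin with one solvent. Going from the gas phase to a conductor-like polarizable continuum model of acetonitrile at B3LYP-D3(BJ)/def2-SVP, in electronic energy, lowers the barrier, counted from the separated molecules, by 3.4 kcal/mol. The other model of that solvent is next. Going from the gas phase to the SMD (solvation model based on density) continuum model of acetonitrile at B3LYP-D3(BJ)/def2-SVP, in electronic energy, lowers the barrier, counted from the separated molecules, by 3.1 kcal/mol. Then I turn to a second solvent. Going from the gas phase to a conductor-like polarizable continuum model of toluene at B3LYP-D3(BJ)/def2-SVP, in electronic energy, lowers the barrier, counted from the separated molecules, by 1.7 kcal/mol. Again I take the other model. Going from the gas phase to the SMD (solvation model based on density) continuum model of toluene at B3LYP-D3(BJ)/def2-SVP, in electronic energy, moves the barrier, counted from the separated molecules, by 0.7 kcal/mol, which counts as about the same.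

That leaves the other end of the path. Where does the step lead once Br5 sits on C4 and boron on C7? The step has a reaction energy in electronic energy between the minima at the two ends of the path at ωB97M-V/def2-TZVP//B3LYP-D3(BJ)/def2-SVP in the gas phase that comes to -14.3 kcal/mol. It also has a reaction energy in electronic energy between the minima at the two ends of the path at B3LYP-D3(BJ)/def2-SVP in the gas phase that comes to -16.5 kcal/mol.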